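How do I read this step from its structures, atom by atom?

Start with the drawing: `CO[B:7](OC)[CH2:5][CH:4]=[CH2:9].FC(F)C[CH:2]=[O:8]>>CO[B:7](OC)[O:8][C@@H:2](CC(F)F)[CH2:9][CH:4]=[CH2:5]`.

The step drawn here, read from left to right, is an allylboration of an aldehyde.

On the left, look at what sits on the reacting atoms. In `[CH2:9]=[CH:4][CH2:5][B:7](OC)OC`, B7 carries two methoxy groups and is bonded to C5, a methylene carbon; C5 is joined to C4, a carbon with one hydrogen, and C4 is double-bonded to C9, the methylene end of the chain. In `[O:8]=[CH:2]CC(F)F`, C2 is double-bonded to O8 and carries one hydrogen and a methylene group, which leads on to a carbon bearing two fluorines. On the right stands one molecule, `[CH2:5]=[CH:4][CH2:9][C@H:2](CC(F)F)[O:8][B:7](OC)OC`. There B7 has three oxygens around it: the two of the methoxy groups and O8. C2 bears four different groups: O8, its hydrogen, the fluorinated chain and C9, and the drawing gives it one definite configuration. Two bonds are new: C9-C2 forms and B7-O8 forms. One is gone: C5-B7 breaks. Within the allyl chain, C9-C4 drops to a single bond and C4-C5 rises to a double bond, which leaves C5 as the methylene end of the product. O8-C2 drops to a single bond.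

The energies are electronic, in the gas phase; the geometries come from B3LYP-D3(BJ)/def2-SVP and stay the same at both levels; by reaction energy is meant the difference between the separate, relaxed molecules of the two sides. From B3LYP-D3(BJ)/def2-SVP to ωB97M-V/def2-TZVP this step's reaction energy goes from -49.0 kcal/mol to -46.4 kcal/mol: a shift of +2.6 kcal/mol. Within the class, over 98 counted steps, the median shift is +2.0 kcal/mol and eight of ten fall between +0.6 kcal/mol and +2.9 kcal/mol; this step is among those counted and lies inside that span. With a further step of this class in hand, its reaction energy at B3LYP-D3(BJ)/def2-SVP plus 2.0 kcal/mol stands for the one at ωB97M-V/def2-TZVP; 1.4 kcal/mol is the margin, as far as that span reaches from the median; that margin is on the change of level alone. On this step: -49.0 kcal/mol plus 2.0 kcal/mol gives -47.0 kcal/mol; the value computed at ωB97M-V/def2-TZVP is -46.4 kcal/mol; the difference, 0.6 kcal/mol, is inside the margin.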